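Let us start with what we can read off the board. Here is the reaction as drawn for the dimethylcarbamoyl member: `CN(C)C(=O)[CH:4]=[N+:6]=[N-:5].CS[C:7]#[C:9]C>>CS[C:7]1=[C:9](C)[C@H:4](C(=O)N(C)C)[N:6]=[N:5]1`. The diazo compound `CN(C)C(=O)[CH:4]=[N+:6]=[N-:5]` carries a dimethylcarbamoyl group on C4, and in the methyl member, `C[CH:4]=[N+:6]=[N-:5]`, the same position carries a methyl group. The alkyne `C[C:9]#[C:7]SC` is common to both, with a methylthio group on C7 and a methyl group on C9. We see two bonds that must form, C4-C9 and N5-C7, and these close a ring of five atoms. In the drawn product C4 is a ring carbon with one hydrogen, and the ring holds a double bond between C7 and C9 and another between N5 and N6. The one change we have made stands directly on an atom that gains a bond.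

What would one expect from these structures alone? The forecaster reasoned that the sulfur lone pair would feed density through the triple bond and leave C9 as the nucleophilic end of the alkyne. It then mistook C4 for the electrophilic end of the dipole, though in a diazo compound the carbon is the nucleophilic end. A dimethylcarbamoyl group should withdraw from C4 and lower the empty orbital of the dipole. A methyl group should push density onto C4 and, if C4 were the electrophilic end, should be mismatched with the alkyne. The forecaster expected the stabilised dipole of the dimethylcarbamoyl member to trim that advantage but not erase it. The forecaster expected the dimethylcarbamoyl member to have the lower barrier, and it guessed a size for the gap.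

Unless something else is named, an energy here is an electronic energy at ωB97M-V/def2-TZVP on geometries from B3LYP-D3(BJ)/def2-SVP in the gas phase and a barrier is counted from the separated molecules. Turning to the two barriers: the blind forecast that the dimethylcarbamoyl member would have the lower barrier does not hold: the barrier in electronic energy above the separated molecules at ωB97M-V/def2-TZVP//B3LYP-D3(BJ)/def2-SVP in the gas phase for the methyl member, 14.4 kcal/mol, is lower than that for the dimethylcarbamoyl member, 19.5 kcal/mol. The blind forecast of 2.0 kcal/mol for the gap by which the dimethylcarbamoyl member would lie below the other, both barriers taken in electronic energy above the separated molecules at ωB97M-V/def2-TZVP//B3LYP-D3(BJ)/def2-SVP in the gas phase, came out 7.1 kcal/mol too large. Going from the methyl member to the dimethylcarbamoyl member, the barrier in electronic energy above the separated molecules at ωB97M-V/def2-TZVP//B3LYP-D3(BJ)/def2-SVP in the gas phase of the dimethylcarbamoyl member lies 5.1 kcal/mol above that of the methyl member.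

Now we look at each member's transition state. The change stands on C4, and the bond to ask about is C4-C9, then N5-C7. For how far these bonds have come, the bond orders are of Wiberg's kind, in the IAO basis, at B3LYP-D3(BJ)/def2-SVP. The two members are about the same in the mean share of their change in bond order that the two forming bonds have made, the share of its change in bond order that C4-C9 has made, the share of its change in bond order that N5-C7 has made and the synchronicity, all at the transition state. On the position of the saddle point along the path, the transition state is early in both members.

Where does the step end? The reaction energy in electronic energy between the separate, relaxed molecules of the two sides at ωB97M-V/def2-TZVP//B3LYP-D3(BJ)/def2-SVP in the gas phase for the dimethylcarbamoyl member, -50.7 kcal/mol, is higher than that for the methyl member, -58.5 kcal/mol. We close with the two barriers in a second setting: the barrier in electronic energy above the separated molecules at B3LYP-D3(BJ)/def2-SVP in the gas phase for the dimethylcarbamoyl member, 14.8 kcal/mol, is higher than that for the methyl member, 11.4 kcal/mol.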